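Right, what do I have? `CC[C:5](C)=[N+:1]=[N-:7].c1coc(C[C:6]#[CH:4])n1>>CC[C@:5]1(C)[N:1]=[N:7][CH:4]=[C:6]1Cc1ncco1` I start on the left. C5 carries a methyl group and an ethyl group. C5 is double-bonded to N1, and N1 to N7. As drawn, N1 carries a formal positive charge and N7 a formal negative charge. N7 has nothing else on it. Now the other partner. C4 is the terminal alkyne carbon, and it bears one hydrogen. C6 is the inner alkyne carbon, triple-bonded to C4. C6 bears a methylene group, and that methylene links it to a five-membered ring with one oxygen and one nitrogen. That ring is drawn alike on both sides of the arrow.

As drawn, from left to right, this step is a 1,3-dipolar cycloaddition of a diazo compound to an alkyne.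

Now I compare the two sides, atom by atom. Two bonds form: C5-C6 and N7-C4. C5-N1 drops to a single bond. C6-C4 drops to a double bond. On the right, C5, N1, N7, C4 and C6 make a ring of five atoms. C5 now has four single bonds: to the methyl group, the ethyl group, N1 and C6. C4 keeps its hydrogen. That is all the drawing tells me.

From here I need numbers, and I fix their terms. The setting, unless another is named: electronic energy, B3LYP-D3(BJ)/def2-SVP, the gas phase, with a barrier measured from the complex of the two partners. By bond order is meant the Wiberg bond order in the IAO basis.

I take the top of the path. Where does the transition state lie? 32% of the stretch of the path in which the bonds change lies before the transition state. I stay there and read the atom pairs C5 and C6, N7 and C4. In the calculation, 32% of the way along the stretch of the path in which the bonds change, the electronic energy at B3LYP-D3(BJ)/def2-SVP in the gas phase lies 14.9 kcal/mol above the complex of the two partners; C5-C6 measures 2.34 Å (bond order 0.27), N7-C4 measures 2.27 Å (0.27). How high is the barrier? The climb comes out as a barrier of 14.9 kcal/mol at B3LYP-D3(BJ)/def2-SVP in the gas phase, in electronic energy, above the complex of the two partners. Beside it stands a barrier of 16.3 kcal/mol at ωB97M-V/def2-TZVP//B3LYP-D3(BJ)/def2-SVP in the gas phase, in electronic energy, above the complex of the two partners. How far have the two forming bonds come at the transition state? Early or late is judged here by the bond orders: on average the two forming bonds have come 25% of their way at the transition state (early under 40%, late over 60%), which makes it early; the place on the way, in per cent of the stretch, is a second measure. The path has a single stage.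

I commit to that and walk on along the path. I go back to C5-C6 and N7-C4. On the computed path, 73% of the way along the stretch of the path in which the bonds change, the electronic energy at B3LYP-D3(BJ)/def2-SVP in the gas phase lies 14.0 kcal/mol below the complex of the two partners; C5-C6 measures 1.84 Å (bond order 0.80), N7-C4 measures 1.84 Å (0.78). From the point at 73% of that stretch the energy has 38.1 kcal/mol yet to fall to the minimum at the product end of the path. The calculation gives a -52.1 kcal/mol reaction energy at B3LYP-D3(BJ)/def2-SVP in the gas phase, in electronic energy, between the minima at the two ends of the path.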